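`CC(C)[C@@:8](c1ccco1)([C:1](=[O:6])[O-:4])[N+:3](=O)[O-:7]`

The reacting carbon C8 carries four groups as drawn: an isopropyl group, a furan ring joined through the ring carbon next to its oxygen, a nitro group through N3 and a carboxylate through C1. The carboxylate holds the formal negative charge of the anion on O4, and the nitro group has a formal positive charge on N3 beside a formal negative charge on O7. The reaction as drawn is `CC(C)[C@@:8](c1ccco1)([C:1](=[O:6])[O-:4])[N+:3](=O)[O-:7]>>CC(C)/[C:8](c1ccco1)=[N+:3](/[O-])[O-:7].[C:1](=[O:6])=[O:4]`. The step drawn here, read from left to right, is a loss of carbon dioxide from a nitroacetate anion. One bond breaks, C1-C8, and none forms. In the drawing C8-N3 rises to a double bond, O4-C1 rises to a double bond, the double bond from N3 to the unlabelled nitro oxygen drops to a single bond, and the carbon of the carboxylate leaves as carbon dioxide.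

The forecaster reasoned that the electron pair of C1-C8 would stay on C8 and slide onto the nitro group. It reasoned that the negative charge would thereby migrate from the carboxylate oxygens into a nitronate. The forecaster argued that the barrier should depend on how well C8 could carry the developing carbanion. The nitro group was thought to be among the strongest acceptors for that charge. The forecaster expected the furan ring to delocalize the charge further. C8 was expected to flatten toward a trigonal geometry as C1 departed, and that change should also ease the step. All of this should lower the barrier. The forecaster reasoned that the medium would stabilise the delocalised nitronate less than the compact carboxylate, and that this would hold the reaction energy back. The gain of a conjugated nitronate and a very stable carbon dioxide molecule should still leave the step exothermic in electronic energy.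

For the energies from here on, the level is ωB97M-V/def2-TZVP//B3LYP-D3(BJ)/ma-def2-SVP (with p functions on hydrogen) in a conductor-like polarizable continuum model of water, the energies are given in electronic energy and a barrier is counted from the reactant at its lowest located minimum, unless something else is named; the geometries were optimised in that medium too. The climb to the saddle point comes out as a 14.0 kcal/mol barrier at ωB97M-V/def2-TZVP//B3LYP-D3(BJ)/ma-def2-SVP (with p functions on hydrogen) in a conductor-like polarizable continuum model of water, in electronic energy, above the reactant at its lowest located minimum. The blind forecast of 17.0 kcal/mol for the barrier in electronic energy above the reactant at its lowest located minimum at ωB97M-V/def2-TZVP//B3LYP-D3(BJ)/ma-def2-SVP (with p functions on hydrogen) in a conductor-like polarizable continuum model of water turned out 3.0 kcal/mol too high.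

Turning to the level of theory, one set of structures, the saddle point and the minima on both sides as optimised at B3LYP-D3(BJ)/ma-def2-SVP (with p functions on hydrogen), gives a barrier in electronic energy above the reactant at its lowest located minimum in a conductor-like polarizable continuum model of water of 8.6 kcal/mol at B3LYP-D3(BJ)/ma-def2-SVP (with p functions on hydrogen), 6.9 kcal/mol at B3LYP-D3(BJ)/def2-TZVP, 9.6 kcal/mol at PBE0-D3(BJ)/def2-TZVP and 14.0 kcal/mol at ωB97M-V/def2-TZVP. The medium comes next. For the first of three media, going from the gas phase to a conductor-like polarizable continuum model of dichloromethane at B3LYP-D3(BJ)/ma-def2-SVP (with p functions on hydrogen), both on the geometries optimised in a conductor-like polarizable continuum model of water, in electronic energy, raises the barrier, counted from the reactant at its lowest located minimum, by 8.0 kcal/mol. For the second, going from the gas phase to a conductor-like polarizable continuum model of acetonitrile at B3LYP-D3(BJ)/ma-def2-SVP (with p functions on hydrogen), both on the geometries optimised in a conductor-like polarizable continuum model of water, in electronic energy, raises the barrier, counted from the reactant at its lowest located minimum, by 8.9 kcal/mol. For the third, going from the gas phase to a conductor-like polarizable continuum model of water at B3LYP-D3(BJ)/ma-def2-SVP (with p functions on hydrogen), both on the geometries optimised in a conductor-like polarizable continuum model of water, in electronic energy, raises the barrier, counted from the reactant at its lowest located minimum, by 9.1 kcal/mol.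

Where the step leads comes at the end. The step has a 2.8 kcal/mol reaction energy at ωB97M-V/def2-TZVP//B3LYP-D3(BJ)/ma-def2-SVP (with p functions on hydrogen) in a conductor-like polarizable continuum model of water, in electronic energy, between the minima at the two ends of the path. The geometry's own level gives a -2.0 kcal/mol reaction energy at B3LYP-D3(BJ)/ma-def2-SVP (with p functions on hydrogen) in a conductor-like polarizable continuum model of water, in electronic energy, between the minima at the two ends of the path. Full separation gives a 7.0 kcal/mol reaction energy at ωB97M-V/def2-TZVP//B3LYP-D3(BJ)/ma-def2-SVP (with p functions on hydrogen) in a conductor-like polarizable continuum model of water, in electronic energy, between the separate, relaxed molecules of the two sides. The blind forecast of -10.0 kcal/mol for the reaction energy in electronic energy between the separate, relaxed molecules of the two sides at ωB97M-V/def2-TZVP//B3LYP-D3(BJ)/ma-def2-SVP (with p functions on hydrogen) in a conductor-like polarizable continuum model of water turned out 17.0 kcal/mol too low.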